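`C=[C:7]=[C:4](N)/[N:6]=[CH:5]\C`

C4-C5 and N6-C7 are the two bonds to make in `C=[C:7]=[C:4](N)/[N:6]=[CH:5]\C>>C=[C:7]1[N:6]2[C@@:4]1(N)[C@H:5]2C`. The steps classed with this one are steps that start from one molecule, taken from a public data set and computed anew; they share one pattern of bonds with it: a carbon-carbon bond forms, a carbon-nitrogen bond forms, a carbon-carbon double bond becomes a single bond and a carbon-nitrogen double bond becomes a single bond. The sorting looks at the changing bonds and at which of them share an atom, at nothing beyond in the molecule; the members hold up to 9 non-hydrogen atoms.

The reactant is an open chain. C7 is the central carbon of an allene, with a double bond to a methylene end on one side and a double bond to C4 on the other. C4 also bears an amino group and N6, a nitrogen with a single bond to C4 and a double bond to C5. This end of the molecule is an imine, and C5 carries a hydrogen and a methyl group. The new bond C4-C5 joins the imine carbon to the carbon with the amino group, and the new bond N6-C7 joins the nitrogen to the central allene carbon. C4-C7 drops to a single bond, and C5-N6 drops to a single bond. The product is a bicycle of four ring atoms: a three-membered ring of C4, N6 and C7 and a three-membered ring of C4, C5 and N6, fused at C4-N6. N6 now has three single bonds, one to each of the other ring atoms. C4 bears the amino group at the fusion, C5 the hydrogen and the methyl group, and C7 the methylene end as an exocyclic double bond. C4 and C5 are drawn as stereocentres.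

The geometries come from B3LYP-D3(BJ)/def2-SVP; the barriers, electronic energies in the gas phase, count from the minimum at the reactant end of the path. 66.0 kcal/mol at B3LYP-D3(BJ)/def2-SVP, 63.5 kcal/mol at ωB97M-V/def2-TZVP: this step's barrier moves by -2.5 kcal/mol between the two. Its class, 91 steps computed alike, has a median of -2.8 kcal/mol for that change, with eight of ten from -6.6 kcal/mol to +1.3 kcal/mol: this step lies inside that span. Here the allowance outweighs the class's median move, -2.8 kcal/mol; what carries over to a next step computed alike is the barrier at B3LYP-D3(BJ)/def2-SVP plus the class's median, with an allowance of 4.1 kcal/mol, as an estimate of the barrier at ωB97M-V/def2-TZVP: the sum lay that near in eight of ten or more of the steps counted. If nothing is added, this step's barrier at B3LYP-D3(BJ)/def2-SVP is 2.5 kcal/mol off the one at ωB97M-V/def2-TZVP; with the median added the sum reads 63.2 kcal/mol and misses by 0.3 kcal/mol: within the allowance. This step belongs to the 91 steps counted.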